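The bonds to be made and broken in `C[C:4](=O)[C@:5]1(C)[CH:7]=[CH:8][C:1](c2ccccn2)=[CH:2]1>>C[C:4](=O)[C@H:7]1[C:5](C)=[CH:2][C:1](c2ccccn2)=[CH:8]1` are two: C4-C7 forms and C4-C5 breaks. C4 is the carbonyl carbon of the acetyl group on the ring carbon C5, which also bears a methyl group; C7 is a ring neighbour of C5 and carries a hydrogen. As drawn, from left to right, this step is a [1,5]-sigmatropic shift of an acyl group around a cyclopentadiene ring. The five-membered ring has its double bonds to rearrange as well. C5-C2 rises to a double bond and C8-C1 rises to a double bond. C7-C8 drops to a single bond and C1-C2 drops to a single bond. In the product C7 bears its hydrogen and the acetyl group, C5 bears the methyl group, and C1 still bears the pyridine ring.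

The saddle point between these two structures and the minima on both sides were optimised at B3LYP-D3(BJ)/def2-SVP in the gas phase; every other level below is a single point on those geometries. How high does the saddle point stand above the reactant? How far does that number differ from one level to another, and what energy separates the two sides? Barriers are counted from the reactant at its lowest located minimum; unless something else is named they are given in electronic energy, in the gas phase, at B3LYP-D3(BJ)/def2-SVP. The optimisation itself gives a 26.9 kcal/mol barrier in electronic energy above the reactant at its lowest located minimum at B3LYP-D3(BJ)/def2-SVP in the gas phase. For the two ends of the step it has a reaction energy in electronic energy between the separate, relaxed molecules of the two sides at B3LYP-D3(BJ)/def2-SVP in the gas phase that comes to -2.5 kcal/mol.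

The first single point keeps the basis set of the optimisation and returns a 26.3 kcal/mol barrier in electronic energy above the reactant at its lowest located minimum at B3LYP/def2-SVP//B3LYP-D3(BJ)/def2-SVP in the gas phase. For the two ends, this calculation has a reaction energy in electronic energy between the separate, relaxed molecules of the two sides at B3LYP/def2-SVP//B3LYP-D3(BJ)/def2-SVP in the gas phase that comes to -3.1 kcal/mol. Set against B3LYP-D3(BJ)/def2-SVP, B3LYP/def2-SVP//B3LYP-D3(BJ)/def2-SVP moves the barrier, counted from the reactant at its lowest located minimum, by 0.6 kcal/mol, which counts as about the same, both in electronic energy in the gas phase.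

The next single point, with a second functional and a second basis set, returns a 28.4 kcal/mol barrier in electronic energy above the reactant at its lowest located minimum at M06-2X/def2-TZVP//B3LYP-D3(BJ)/def2-SVP in the gas phase. The two ends are separated by a reaction energy in electronic energy between the separate, relaxed molecules of the two sides at M06-2X/def2-TZVP//B3LYP-D3(BJ)/def2-SVP in the gas phase that comes to -2.1 kcal/mol. Set against B3LYP-D3(BJ)/def2-SVP, M06-2X/def2-TZVP//B3LYP-D3(BJ)/def2-SVP raises the barrier, counted from the reactant at its lowest located minimum, by 1.5 kcal/mol, both in electronic energy in the gas phase.

A third functional comes with two basis sets, to be taken in turn. The first of the pair returns a 30.0 kcal/mol barrier in electronic energy above the reactant at its lowest located minimum at ωB97X-D/6-311+G(d,p)//B3LYP-D3(BJ)/def2-SVP in the gas phase. Its figure for the two ends is a reaction energy in electronic energy between the separate, relaxed molecules of the two sides at ωB97X-D/6-311+G(d,p)//B3LYP-D3(BJ)/def2-SVP in the gas phase that comes to -2.7 kcal/mol. Set against B3LYP-D3(BJ)/def2-SVP, ωB97X-D/6-311+G(d,p)//B3LYP-D3(BJ)/def2-SVP raises the barrier, counted from the reactant at its lowest located minimum, by 3.1 kcal/mol, both in electronic energy in the gas phase. The other of the pair returns a 29.5 kcal/mol barrier in electronic energy above the reactant at its lowest located minimum at ωB97X-D/def2-TZVP//B3LYP-D3(BJ)/def2-SVP in the gas phase. Its figure for the two ends is a reaction energy in electronic energy between the separate, relaxed molecules of the two sides at ωB97X-D/def2-TZVP//B3LYP-D3(BJ)/def2-SVP in the gas phase that comes to -3.0 kcal/mol. Set against B3LYP-D3(BJ)/def2-SVP, ωB97X-D/def2-TZVP//B3LYP-D3(BJ)/def2-SVP raises the barrier, counted from the reactant at its lowest located minimum, by 2.6 kcal/mol, both in electronic energy in the gas phase.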